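Notes on a diazo ester meeting an unsymmetrical alkyne. Start with what is drawn. The diazo compound is `COC(=O)[CH:8]=[N+:2]=[N-:4]`: C8 carries the ester group and one hydrogen, it is double-bonded to N2, and N2 is double-bonded to the terminal N4, with a formal plus charge on N2 and a formal minus charge on N4. The alkyne is `C[C:9]#[C:5]CO`: C9 carries a methyl group and C5 carries a hydroxymethyl group.

Either alkyne carbon can meet either end of the C8, N2, N4 unit, and that is the fork. Path 1 is `COC(=O)[CH:8]=[N+:2]=[N-:4].C[C:9]#[C:5]CO>>COC(=O)[C@@H:8]1[N:2]=[N:4][C:5](CO)=[C:9]1C`. Two bonds form here, C8-C9 and N4-C5: the methyl group ends up on the ring carbon bonded to C8, and the hydroxymethyl group on the ring carbon bonded to N4. Path 2 is `COC(=O)[CH:8]=[N+:2]=[N-:4].C[C:9]#[C:5]CO>>COC(=O)[C@@H:8]1[N:2]=[N:4][C:9](C)=[C:5]1CO`. Two bonds form here as well, C8-C5 and N4-C9, with the two groups swapped. Both products are five-membered rings holding C8, N2, N4, C5 and C9. In both, C8-N2 drops to a single bond, and C5-C9 and N2-N4 each end up as double bonds.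

Which orientation should be favoured from the structures alone? The forecaster reasoned that the methyl group would donate density onto C9. The forecaster reasoned that the hydroxymethyl group would withdraw weakly through its oxygen, and that both effects would mark C5 as the carbon for C8 to attack (probably a mistake, as both tend to shift π density toward C5 and leave C9 the more electrophilic carbon). It reasoned that N4 should then close on C9. The forecaster argued that the hydroxyl group on path 2 could reach toward the ester carbonyl oxygen and add a stabilising contact. The forecaster expected that path 2 would have the lower barrier.

One convention to fix: here the level is ωB97M-V/def2-TZVP//B3LYP-D3(BJ)/def2-SVP in the gas phase, energies are told in electronic energy and a barrier is measured from the separated molecules, save where something else is named. The blind forecast that path 2 would have the lower barrier does not hold: the barrier in electronic energy above the separated molecules at ωB97M-V/def2-TZVP//B3LYP-D3(BJ)/def2-SVP in the gas phase on path 1, 20.1 kcal/mol, and that on path 2, 19.1 kcal/mol, are about the same.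

What do the two saddle points look like? By bond order is meant the Wiberg bond order in the IAO basis, at B3LYP-D3(BJ)/def2-SVP. In each, the reacting atoms form a ring of five atoms, and the carbonyl group on C8 is s-trans. Taking the first one, the optimised structure has C8-C9 at 2.26 Å and N4-C5 at 2.24 Å at the transition state of path 1. How far along are these bonds? C8-C9 has made 30% of its change in bond order, and N4-C5 has made 27% of its change in bond order. Across the fork the labels swap, and the calculation has C8-C5 at 2.28 Å and N4-C9 at 2.21 Å at the transition state of path 2. Asking the same thing here, C8-C5 has made 29% of its change in bond order, and N4-C9 has made 27% of its change in bond order. The transition state is early in both paths.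

Now set the two barriers beside each other: the barrier in electronic energy above the separated molecules at ωB97M-V/def2-TZVP//B3LYP-D3(BJ)/def2-SVP in the gas phase of path 2 and that of path 1 lie 1.0 kcal/mol apart, which counts as about the same. Path 2 and path 1 lie too close to name a winner.

Turning to the two drawn rings, the reaction energy in electronic energy between the separate, relaxed molecules of the two sides at ωB97M-V/def2-TZVP//B3LYP-D3(BJ)/def2-SVP in the gas phase on path 2, -51.1 kcal/mol, is lower than that on path 1, -49.5 kcal/mol. Last comes a second pair of barriers: the barrier in electronic energy above the separated molecules at B3LYP-D3(BJ)/def2-SVP in the gas phase on path 1, 15.1 kcal/mol, is higher than that on path 2, 12.9 kcal/mol.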